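The trifluoromethyl member: `[CH2:4]=[S+:7][O-:5].FC(F)(F)[C:8]#[CH:9]>>FC(F)(F)[C:8]1=[CH:9][CH2:4][S:7][O:5]1`. The 2-pyridyl member: `[CH2:4]=[S+:7][O-:5].c1ccc([C:8]#[CH:9])nc1>>c1ccc([C:8]2=[CH:9][CH2:4][S:7][O:5]2)nc1`. Each of the two reactions drawn here, read from left to right, is a 1,3-dipolar cycloaddition of a sulfine (a thiocarbonyl oxide) to an alkyne.

A single group separates the two structures: the substituent on C8 of the alkyne, a trifluoromethyl group in the trifluoromethyl member and, in the 2-pyridyl member, a pyridine ring joined through the carbon adjacent to its nitrogen. The sulfine is the same molecule in both. Its methylene carbon C4 is doubly bonded to S7, which carries a formal positive charge, and S7 is bonded to O5, which carries a formal negative charge. The alkyne is terminal in both members: C9 bears a hydrogen and is triply bonded to C8. For both members, two bonds form, C4-C9 and O5-C8, and no bond breaks as drawn. C4-S7 drops to a single bond, and C9-C8 is a double bond in the product. The changed group therefore stands directly on a reacting atom, one that takes on a new bond. Each product is a neutral five-membered ring of O5, C8, C9, C4 and S7, with sulfur and oxygen adjacent, and it carries the trifluoromethyl or 2-pyridyl group on C8.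

Each structure is optimised at B3LYP-D3(BJ)/def2-SVP, and the harmonic frequencies are computed on it at the same level; no lower barrier is named where the two lie within 1.0 kcal/mol; a barrier means, for both members, the height above the separated molecules; the numbers compared are barriers at B3LYP-D3(BJ)/def2-SVP in the gas phase; the free energies are for 298.15 K, each molecule taken as an ideal gas at 1 atm; from two separated molecules a barrier in free energy also counts the free motion that is lost when the two move as one at the saddle point, which the electronic energy leaves out. The trifluoromethyl member comes to a barrier of 10.3 kcal/mol in electronic energy, the 2-pyridyl member to one of 9.5 kcal/mol; with 0.8 kcal/mol between the two, the barriers are too close to call. In free energy the calculation gives 23.0 kcal/mol for the trifluoromethyl member and 21.9 kcal/mol for the 2-pyridyl member; the 2-pyridyl member's is the lower by 1.1 kcal/mol. Between electronic energy and free energy the two barriers move by +12.7 kcal/mol (the trifluoromethyl member) and +12.4 kcal/mol (the 2-pyridyl member); with its sign, as the 2-pyridyl member's barrier less the trifluoromethyl member's, the gap reads -0.8 kcal/mol and then -1.1 kcal/mol: a move of 0.3 kcal/mol. For the 562 pairs counted in this class, which 457 reactions make up, the sizes of the moves have these medians: 13.5 kcal/mol for a barrier, 0.4 kcal/mol for a gap; for eight of ten gaps the move is 0.7 kcal/mol or less; of the 276 pairs whose gap is called in electronic energy, the order is kept in free energy by 221, turned round by none and too close to call for 55; this pair is among those counted. If a further pair of this class is in question, the gap in electronic energy carries over to free energy as it is, within 0.7 kcal/mol in eight cases of ten; a single barrier is another matter: its median move, 13.5 kcal/mol, is at least twice the gap's, 0.4 kcal/mol; none of these numbers says how accurate the harmonic treatment is. This pair's gap moves by 0.3 kcal/mol, within the 0.7 kcal/mol that eight of ten keep; in electronic energy the two are too close to call; in free energy the 2-pyridyl member has the lower barrier.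

How often such an estimate holds was counted on some computed cases of the class; for further cases it may hold less often.

A basis as small as def2-SVP describes oxidised sulfur poorly. B3LYP-D3(BJ)/def2-SVP puts the electronic barriers too low: on the same geometries ωB97M-V/def2-TZVP gives 19.9 kcal/mol for the trifluoromethyl member and 20.2 kcal/mol for the 2-pyridyl member. In free energy, by the same corrections as above, they become 32.6 kcal/mol for the trifluoromethyl member and 32.6 kcal/mol for the 2-pyridyl member, so there the two barriers are too close to rank.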